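`C[Si](C)(C)/[CH:6]=[CH:1]/[CH2:7][B:9](Cl)Cl>>C[Si](C)(C)[C@H:6]([CH:1]=[CH2:7])[B:9](Cl)Cl`

`Cl[B:9](Cl)[CH2:7]/[CH:1]=[CH:6]/c1ccc(Br)cc1>>Cl[B:9](Cl)[C@@H:6](c1ccc(Br)cc1)[CH:1]=[CH2:7]`

The two reactions shown share their class: either one, taken from left to right as drawn, is a 1,3-borotropic shift of an allylboron compound.

A single change separates the two sides of both the trimethylsilyl member and the 4-bromophenyl member: the dichloroboryl group stands on C7 on the left-hand side and on C6 on the right-hand side. Each left-hand side is an open chain of three carbons, with the boron atom B9 on the methylene carbon C7, then C1, then C6, and a double bond between C1 and C6. Each right-hand side has a terminal double bond, and C6 is a stereocentre carrying hydrogen, B9, C1 and the varied group. The new bond on the right-hand side is B9-C6, and B9-C7 is gone. C1-C6 drops to a single bond, and C7-C1 rises to a double bond. The one group that is changed is the substituent on C6: a trimethylsilyl group, bonded through silicon, in the trimethylsilyl member, and a 4-bromophenyl group, bonded through a ring carbon, in the 4-bromophenyl member. On each side this group sits directly on C6, an atom whose bonds change. On the left-hand side C1 stands between C6 and C7; on the right-hand side the group and B9 share C6.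

For both members the reaction energy is taken between the reactant and the product, each at its lowest located minimum, right-hand side less left-hand side; lower means further towards the negative; at 1.0 kcal/mol or less apart, two reaction energies are too close to call; neither the kind of energy nor the level changes: each number is an electronic reaction energy at B3LYP-D3(BJ)/def2-SVP; structures are not part of the comparison: reactants and products are the gas-phase ones in both media.

In the gas phase the reaction energy of the trimethylsilyl member is -5.6 kcal/mol and that of the 4-bromophenyl member 6.2 kcal/mol; the trimethylsilyl member's reaction energy is the lower of the two, by 11.8 kcal/mol.

In a conductor-like polarizable continuum model of toluene, -5.8 kcal/mol is computed as the reaction energy of the trimethylsilyl member, 6.3 kcal/mol as that of the 4-bromophenyl member; the difference comes to 12.1 kcal/mol, and the lower value belongs to the trimethylsilyl member.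

The difference, the 4-bromophenyl member's reaction energy less the trimethylsilyl member's, is itself a reaction energy: that of a formal exchange, the 4-bromophenyl member's reaction run forwards and the trimethylsilyl member's run backwards.

As the medium changes, the trimethylsilyl member's reaction energy shifts by -0.2 kcal/mol, the 4-bromophenyl member's by +0.1 kcal/mol; that takes the difference from +11.8 kcal/mol to +12.1 kcal/mol: a change of 0.3 kcal/mol.

For this class the count runs over 88 pairs, which draw on 89 reactions: a pair's difference changes by a median of 0.2 kcal/mol, against 0.2 kcal/mol for a reaction energy alone, both as sizes; in eight pairs out of ten the change is 0.4 kcal/mol or less; a lower member is named in the gas phase in 69 pairs; in the conductor-like model of toluene that member stays lower in 69, gives way in none, and the call is too close in none; this pair was itself counted.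

In the case of one more pair from this class, the difference in the conductor-like model of toluene can be put equal to the one in the gas phase, a rule that is off by 0.4 kcal/mol or less eight times out of ten; in 69 of the 69 ranked pairs the lower member stays the same; for a single reaction energy the median shift, 0.2 kcal/mol, is not above the 0.2 kcal/mol by which a difference changes; whether the continuum model is right in itself, these counts do not say.

Held against that rule, this pair's difference changes by 0.3 kcal/mol, within the rule's 0.4 kcal/mol; the trimethylsilyl member stays the lower member, in the gas phase and in the conductor-like model of toluene.

How often such an estimate holds was counted on some computed cases of the class; for further cases it may hold less often.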